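Let me start with what is drawn. In `Br[C:8]#[N+:5][O-:4]` a bromine sits on C8, C8 is triple-bonded to N5, and N5 carries O4, which bears the formal negative charge. In `CC(C)OC(=O)[CH:2]=[CH2:9]` the double bond joins two distinct carbons: C2 bears the isopropyl ester group and a hydrogen, while C9 is a methylene end. I take C8 and O4 as the two ends of the three-atom unit. Each end needs one alkene carbon, and a ring of five atoms closes. I count two ways to pair them.

One pairing is `Br[C:8]#[N+:5][O-:4].CC(C)OC(=O)[CH:2]=[CH2:9]>>CC(C)OC(=O)[C@@H:2]1[O:4][N:5]=[C:8](Br)[CH2:9]1`. There C8-C9 forms and O4-C2 forms. C2, with its ester group, ends up bonded to oxygen, in `CC(C)OC(=O)[C@H]1CC(Br)=NO1`. The other pairing is `Br[C:8]#[N+:5][O-:4].CC(C)OC(=O)[CH:2]=[CH2:9]>>CC(C)OC(=O)[C@H:2]1[C:8](Br)=[N:5][O:4][CH2:9]1`. There C8-C2 forms and O4-C9 forms. C2 now ends up bonded to C8, the carbon with the bromine, in `CC(C)OC(=O)[C@@H:2]1[CH2:9][O:4][N:5]=[C:8]1Br`. On either pairing, C8-N5 drops to a double bond and C2-C9 drops to a single bond. I name them by that difference: the substituted carbon at oxygen path and the substituted carbon at carbon path.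

Three things are open. How far have the new bonds come at each transition state? How high is each barrier? Can the two paths be told apart at all?

Charges are IAO charges and bond orders are Wiberg bond orders in the IAO basis, at B3LYP-D3(BJ)/def2-SVP. I take the oxygen pairing now. The optimised structure has lengths of 2.23 Å for C8-C9 and 2.46 Å for O4-C2 at the transition state of the substituted carbon at oxygen path. I switch to the carbon pairing. Here the calculation finds lengths of 2.30 Å for C8-C2 and 2.27 Å for O4-C9 at the transition state of the substituted carbon at carbon path.

Now the heights. The level is ωB97M-V/def2-TZVP//B3LYP-D3(BJ)/def2-SVP in the gas phase and the energies are given in electronic energy, unless something else is named; a barrier is counted from the separated molecules. In the calculation, the barrier in electronic energy above the separated molecules at ωB97M-V/def2-TZVP//B3LYP-D3(BJ)/def2-SVP in the gas phase on the substituted carbon at oxygen path, 7.7 kcal/mol, and that on the substituted carbon at carbon path, 8.3 kcal/mol, are about the same. How wide is the gap? Computed, the barrier in electronic energy above the separated molecules at ωB97M-V/def2-TZVP//B3LYP-D3(BJ)/def2-SVP in the gas phase of the substituted carbon at carbon path and that of the substituted carbon at oxygen path lie 0.6 kcal/mol apart, which counts as about the same. Can I pick one of the two? The substituted carbon at oxygen path and the substituted carbon at carbon path lie too close to name a winner.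

Next I go through the transition states one question at a time. I begin with C8 and O4. The two paths are about the same in the charge on C8 and the charge on O4, all at the transition state. The alkene carbons are the next place to look. The computed structures have C9 with a charge of -0.26 e at the transition state of the substituted carbon at oxygen path and C2 with a charge of -0.17 e. On the carbon pairing I read C2 with a charge of -0.21 e at the transition state of the substituted carbon at carbon path and C9 with a charge of -0.21 e.

How far has each new bond come on the carbon pairing? O4-C9 and C8-C2 are about equally far along at the transition state of the substituted carbon at carbon path. Where do the saddle points sit along the reaction? In the calculation, the transition state is early in both paths.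

Then the products, with the same five ring atoms joined in two orders. The reaction energy in electronic energy between the separate, relaxed molecules of the two sides at ωB97M-V/def2-TZVP//B3LYP-D3(BJ)/def2-SVP in the gas phase on the substituted carbon at oxygen path, -55.2 kcal/mol, and that on the substituted carbon at carbon path, -54.7 kcal/mol, are about the same.

And the pair of barriers at the geometry's own level? The barrier in electronic energy above the separated molecules at B3LYP-D3(BJ)/def2-SVP in the gas phase on the substituted carbon at oxygen path, 2.8 kcal/mol, and that on the substituted carbon at carbon path, 3.5 kcal/mol, are about the same.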